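A: Start with the ring as drawn, `C=[C:7]1[N:4]=[N:9][C:1](C)=[C:8]1C`. It is a ring of five atoms: C7, N4, N9, C1 and C8. C7 carries a methylene group outside the ring and sits between N4 and C8. C1 and C8 each carry a methyl group and are joined by a double bond. N4 and N9 are joined by a double bond as well.

B: And the product?

A: The open chain `C=[C:7]=[C:8](C)[C:1](C)=[N+:9]=[N-:4]`. The ring bond C7-N4 breaks. C7-C8 rises to a double bond, so the methylene carbon, C7 and C8 become an allene. C1-C8 drops to a single bond. C1-N9 rises to a double bond, and N4 ends up as the terminal atom of a diazo group on C1.

B: What would one expect from the structures alone?

A: The forecaster reasoned that a single ring bond breaking inside a conjugated ring should open in one continuous event, without an intermediate. It thought that the stretching of that bond and the shift of the double bonds would progress side by side. The forecaster expected the opening to cost energy, since the allene carbon would have to become linear and the open chain would give up its cyclic conjugation. The forecaster inferred that the saddle point should therefore look like the open chain. For the height, the forecaster argued that the ring should be robust and that the reverse closure should be easy.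

B: Then follow the path. What conventions apply?

A: Two notes before any value: unless something else is named, an energy here is an electronic energy at B3LYP-D3(BJ)/def2-SVP in the gas phase, and a barrier is counted from the minimum at the reactant end of the path, and the bond orders are of Wiberg's kind, in the IAO basis.

B: Where does the breaking bond stand near the start of the stretch?

A: Looking at the distance between C7 and N4, at 23% of the stretch of the path in which the bonds change the electronic energy at B3LYP-D3(BJ)/def2-SVP in the gas phase is 22.1 kcal/mol above the minimum at the reactant end of the path, with C7-N4 at 1.74 Å (bond order 0.86).

B: Next I would look at the top of the profile, at the same pair of atoms.

A: There, at 69% of that stretch the energy is 47.0 kcal/mol, with C7-N4 at 2.25 Å (bond order 0.33).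

B: That is the saddle point?

A: Yes. On its position, the blind forecast that the transition state would be late holds: judged by how far the bond changes have come, the transition state is late.

B: Does anything interrupt the path between the ring and the open chain?

A: The forecast that the path would run in one stage holds: along the path the bonds change in one stage.

B: Now the height of the climb.

A: The path itself has a 47.0 kcal/mol barrier in electronic energy above the minimum at the reactant end of the path at B3LYP-D3(BJ)/def2-SVP in the gas phase. A single-point energy on the same geometries yields a 53.5 kcal/mol barrier in electronic energy above the minimum at the reactant end of the path at ωB97M-V/def2-TZVP//B3LYP-D3(BJ)/def2-SVP in the gas phase.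

B: And against the estimate made from the structures?

A: As for the height, the blind forecast of 34.0 kcal/mol for the barrier in electronic energy above the minimum at the reactant end of the path at B3LYP-D3(BJ)/def2-SVP in the gas phase lies 13.0 kcal/mol under the calculated value.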